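How high is the barrier for `Cl[C:2]([CH:6]=[CH2:7])=[CH2:4].c1cncc(C[CH:5]=[O:3])c1>>Cl[C:2]1=[CH:6][CH2:7][O:3][C@@H:5](Cc2cccnc2)[CH2:4]1`, and how much does that number depend on the level of theory?

Two bonds have to be made: C4-C5 joins one methylene end of the diene to the carbonyl carbon, and C7-O3 joins the other methylene end to the carbonyl oxygen. The rest of the change lies in the bonds between these atoms. C5-O3 drops to a single bond, C4-C2 drops to a single bond and C6-C7 drops to a single bond, while C2-C6 rises to a double bond. The chlorine stays on C2, and the pyridine ring stays linked through its methylene group to C5. In the product, C2, C6, C7, O3, C5 and C4 make up a six-membered ring, and the double bond of that ring lies between C2 and C6.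

As drawn, from left to right, this step is a hetero-Diels-Alder reaction of a diene with a heterodienophile.

At the saddle point the reacting atoms form a ring of six atoms, and the shape is exo. The saddle point and the minima on both sides were optimised at B3LYP-D3(BJ)/def2-SVP, and each other level here is a single point on those geometries. That leaves three questions. How high is the barrier at the geometry's own level? What do the two single-point levels give? How far do their barriers lie from the first value?

The level is B3LYP-D3(BJ)/def2-SVP in the gas phase, the energies are given in electronic energy and a barrier is counted from the separated molecules, unless something else is named. For this step the calculation arrives at a 17.4 kcal/mol barrier at B3LYP-D3(BJ)/def2-SVP in the gas phase, in electronic energy, above the separated molecules. The first single-point level brings a 19.5 kcal/mol barrier at M06-2X/6-31G(d)//B3LYP-D3(BJ)/def2-SVP in the gas phase, in electronic energy, above the separated molecules. The second single-point level brings a 17.9 kcal/mol barrier at PBE0-D3(BJ)/def2-TZVP//B3LYP-D3(BJ)/def2-SVP in the gas phase, in electronic energy, above the separated molecules.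

What about the two ends of the path, the product set against the reactants? Here the calculation reaches a -29.6 kcal/mol reaction energy at B3LYP-D3(BJ)/def2-SVP in the gas phase, in electronic energy, between the separate, relaxed molecules of the two sides. The next value is a -36.1 kcal/mol reaction energy at M06-2X/6-31G(d)//B3LYP-D3(BJ)/def2-SVP in the gas phase, in electronic energy, between the separate, relaxed molecules of the two sides. Then comes a -33.2 kcal/mol reaction energy at PBE0-D3(BJ)/def2-TZVP//B3LYP-D3(BJ)/def2-SVP in the gas phase, in electronic energy, between the separate, relaxed molecules of the two sides.

Now for the distance of each single-point barrier from the value of the geometry's own level, in the same order. In electronic energy in the gas phase, the change from B3LYP-D3(BJ)/def2-SVP to M06-2X/6-31G(d)//B3LYP-D3(BJ)/def2-SVP raises the barrier, counted from the separated molecules, by 2.1 kcal/mol. In electronic energy in the gas phase, the change from B3LYP-D3(BJ)/def2-SVP to PBE0-D3(BJ)/def2-TZVP//B3LYP-D3(BJ)/def2-SVP moves the barrier, counted from the separated molecules, by 0.5 kcal/mol: the two values count as about the same.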